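Note to self, ketene plus aldehyde: `O=[C:8]=[CH:2]Br.O=[N+]([O-])c1cccc([CH:6]=[O:4])c1>>O=[N+]([O-])c1cccc([C@@H:6]2[C@H:2](Br)[C:8](=O)[O:4]2)c1`. Bromine and one hydrogen sit on C2, and C8 next door carries the terminal oxygen. C6 bears O4, one hydrogen and a benzene ring with a nitro group in the meta position. Two bonds form, C2-C6 and C8-O4.

As drawn, from left to right, this step is a [2+2] cycloaddition of a ketene with a carbonyl compound to a beta-lactone.

The forecaster pictured a single asynchronous transition state in which O4 would add first to C8 and C2-C6 would close as the ring formed. The forecaster expected the bromine on C2 to help that attack. The meta nitro group should make O4 a poorer nucleophile and C6 a better electrophile, and the forecaster judged that these effects would partly cancel. For the reaction energy the forecaster reasoned that swapping two pi bonds for two sigma bonds would release energy, and that the four-membered ring would give part of it back.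

Convention for these notes: energies are given in electronic energy at ωB97M-V/def2-TZVP//B3LYP-D3(BJ)/def2-SVP in the gas phase, unless something else is named, and a barrier is counted from the separated molecules. The calculation finds a 20.3 kcal/mol barrier in electronic energy above the separated molecules at ωB97M-V/def2-TZVP//B3LYP-D3(BJ)/def2-SVP in the gas phase. The blind forecast of 26.0 kcal/mol for the barrier in electronic energy above the separated molecules at ωB97M-V/def2-TZVP//B3LYP-D3(BJ)/def2-SVP in the gas phase lies 5.7 kcal/mol over the calculated value.

Now the kinds of energy, one at a time. Zero-point energy is the first addition, giving a 21.5 kcal/mol barrier in electronic energy with zero-point energy above the separated molecules at ωB97M-V/def2-TZVP//B3LYP-D3(BJ)/def2-SVP in the gas phase. The enthalpy of activation is the difference in enthalpy between the saddle point and the separated reactants, meaning electronic energy plus zero-point energy plus the thermal heat terms. Enthalpy brings a 20.9 kcal/mol barrier in enthalpy above the separated molecules at ωB97M-V/def2-TZVP//B3LYP-D3(BJ)/def2-SVP in the gas phase. Free energy comes next, and here the saddle point has a 34.1 kcal/mol barrier in free energy (harmonic, 1 atm) above the separated molecules at ωB97M-V/def2-TZVP//B3LYP-D3(BJ)/def2-SVP in the gas phase. The low-mode treatment yields a 35.2 kcal/mol barrier in free energy (low modes after Grimme, 1 atm) above the separated molecules at ωB97M-V/def2-TZVP//B3LYP-D3(BJ)/def2-SVP in the gas phase. Moving the standard state, harmonic again, yields a 32.2 kcal/mol barrier in free energy (harmonic, 1 M) above the separated molecules at ωB97M-V/def2-TZVP//B3LYP-D3(BJ)/def2-SVP in the gas phase.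

Next, the same geometries under other functionals and basis sets: with the saddle point and the minima on both sides kept as optimised at B3LYP-D3(BJ)/def2-SVP, the barrier in electronic energy above the separated molecules in the gas phase comes to 14.5 kcal/mol at B3LYP-D3(BJ)/def2-SVP, 17.7 kcal/mol at M06-2X/6-31G(d), 20.7 kcal/mol at M06-2X/def2-TZVP, 12.9 kcal/mol at PBE0-D3(BJ)/def2-SVP and 20.3 kcal/mol at ωB97M-V/def2-TZVP.

A solvent model closes this part: going from the gas phase to the SMD (solvation model based on density) continuum model of acetonitrile at B3LYP-D3(BJ)/def2-SVP, in electronic energy, moves the barrier, counted from the separated molecules, by 0.6 kcal/mol, which counts as about the same.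

Finally, where the step leads. The path ends with a reaction energy in electronic energy between the minima at the two ends of the path at ωB97M-V/def2-TZVP//B3LYP-D3(BJ)/def2-SVP in the gas phase that comes to -28.6 kcal/mol. The separated sides show a reaction energy in electronic energy between the separate, relaxed molecules of the two sides at ωB97M-V/def2-TZVP//B3LYP-D3(BJ)/def2-SVP in the gas phase that comes to -33.2 kcal/mol. The blind forecast of -25.0 kcal/mol for the reaction energy in electronic energy between the separate, relaxed molecules of the two sides at ωB97M-V/def2-TZVP//B3LYP-D3(BJ)/def2-SVP in the gas phase lies 8.2 kcal/mol over the calculated value.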